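Look at what sits on the reacting atoms in `CC[C:4]#[C:2][CH2:3][O:9][S:7]CC(C)(C)C>>CC[C:4](=[C:2]=[CH2:3])[S@@:7](CC(C)(C)C)=[O:9]`. As drawn, from left to right, this step is a [2,3]-sigmatropic rearrangement of a propargylic sulfenate to an allenyl sulfoxide. What do you have on the left? C4 carries an ethyl group and is joined by a triple bond to C2, and C2 is joined to C3, a methylene carbon. C3 carries O9, O9 is singly bonded to S7, and S7 carries a neopentyl group, which makes the molecule an open chain with a divalent sulfur. What do you have on the right? You have an allene: C3 is a terminal methylene, C2 is the central carbon with its two double bonds, and C4 carries the ethyl group and the sulfur. S7 bears C4, the neopentyl group and O9, now a doubly bonded oxygen, and the drawing gives this sulfur a definite configuration. Which bonds differ between the two sides? C4-S7 is the new bond, and C3-O9 is lost. C2-C3 rises to a double bond, O9-S7 rises to a double bond, and C4-C2 drops to a double bond. Count the atoms on each side and you find the same set: the two molecules are isomers.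

By reaction energy is meant the difference between the reactant and the product, each at its lowest located minimum; electronic energies in the gas phase are used throughout; both levels are run on one set of geometries, from B3LYP-D3(BJ)/def2-SVP. For this step the calculation gives a reaction energy of 6.4 kcal/mol at B3LYP-D3(BJ)/def2-SVP and of -0.8 kcal/mol at ωB97M-V/def2-TZVP; that is a shift of -7.2 kcal/mol; so the reaction energy changes sign with the level. In this class, with 89 steps counted, the shift has its median at -7.8 kcal/mol; -9.2 kcal/mol to -6.7 kcal/mol holds eight of ten; among those counted, this step lies inside that span. As to a further step of the class, the estimate of the reaction energy at ωB97M-V/def2-TZVP is the value at B3LYP-D3(BJ)/def2-SVP less 7.8 kcal/mol, usually to within 1.4 kcal/mol, that span's farthest reach from its median; such a margin covers the move from one level to the other and says nothing of the error left at the second. Applied to this step, the rule turns 6.4 kcal/mol into -1.4 kcal/mol (less 7.8 kcal/mol), where ωB97M-V/def2-TZVP gives -0.8 kcal/mol, a gap of 0.6 kcal/mol, inside the margin.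

How often such an estimate holds was counted on some computed cases of the class; for further cases it may hold less often.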